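`C[C:9](=[C:1]=N)/[C:8](C)=[CH:5]\C`

What has to change for this step to happen? C5-C1 forms, and that is the one new bond; no bond breaks outright. In the open chain `C[C:9](=[C:1]=N)/[C:8](C)=[CH:5]\C`, C1 is the central carbon of the cumulated unit that ends in nitrogen, doubly bonded to C9. C9 carries a methyl group and is singly bonded to C8, and C8 is doubly bonded to C5, which bears a methyl group and a hydrogen. In the closing, C9-C1 drops to a single bond, C9-C8 rises to a double bond, and C8-C5 drops to a single bond. The product `[H]/N=[C:1]1\[C:9](C)=[C:8](C)[CH:5]1C` keeps the double bond from C1 to nitrogen outside the new carbon ring. At the saddle point the reacting atoms C1, C9, C8 and C5 form a ring of four atoms.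

The saddle point and the minima on both sides were optimised at B3LYP-D3(BJ)/def2-SVP. Every other level is a single point on those geometries. A sceptic then has three things to ask. How high is the climb from the open chain? What does the closing give back? How much does the answer depend on who is asked?

A convention comes before any figure: energies are given in electronic energy at B3LYP-D3(BJ)/def2-SVP in the gas phase, unless something else is named, and a barrier is counted from the minimum at the reactant end of the path.

How high, then? The calculation gives a barrier of 33.4 kcal/mol in electronic energy above the minimum at the reactant end of the path at B3LYP-D3(BJ)/def2-SVP in the gas phase. What does the next functional say of the same climb? The calculation gives a barrier of 36.8 kcal/mol in electronic energy above the minimum at the reactant end of the path at M06-2X/def2-TZVP//B3LYP-D3(BJ)/def2-SVP in the gas phase. And the remaining one? There the calculation gives a barrier of 35.2 kcal/mol in electronic energy above the minimum at the reactant end of the path at ωB97M-V/def2-TZVP//B3LYP-D3(BJ)/def2-SVP in the gas phase.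

Now the other end of the path. For the closing the calculation gives a reaction energy of -6.9 kcal/mol in electronic energy between the minima at the two ends of the path at B3LYP-D3(BJ)/def2-SVP in the gas phase. The second functional yields a reaction energy of -5.6 kcal/mol in electronic energy between the minima at the two ends of the path at M06-2X/def2-TZVP//B3LYP-D3(BJ)/def2-SVP in the gas phase. The third yields a reaction energy of -8.5 kcal/mol in electronic energy between the minima at the two ends of the path at ωB97M-V/def2-TZVP//B3LYP-D3(BJ)/def2-SVP in the gas phase.

What remains is the size of each move against the geometry's own level, taken in the same order. According to the calculation, going from B3LYP-D3(BJ)/def2-SVP to M06-2X/def2-TZVP//B3LYP-D3(BJ)/def2-SVP, in electronic energy in the gas phase, raises the barrier, counted from the minimum at the reactant end of the path, by 3.4 kcal/mol. Likewise, going from B3LYP-D3(BJ)/def2-SVP to ωB97M-V/def2-TZVP//B3LYP-D3(BJ)/def2-SVP, in electronic energy in the gas phase, raises the barrier, counted from the minimum at the reactant end of the path, by 1.7 kcal/mol.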